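In the reaction `[H]/N=[C:4](\[O:3]C)[CH:9](C)[C:7]#N>>C[CH:9]=[C:4]=N.C[O:3][C:7]#N`, O3-C7 forms. C9-C7 breaks and C4-O3 breaks. In this step a carbon-oxygen bond forms, a carbon-carbon bond breaks, a carbon-oxygen bond breaks and a carbon-carbon single bond becomes a double bond; the steps of its class, steps that start from one molecule, taken from two public data sets and computed anew, all share this pattern of bonds between the same elements. Of a structure only the changing bonds, and which of them have an atom in common, decide on membership; 10 non-hydrogen atoms is the largest member's size. The reactant is a single molecule built around a carbon-nitrogen double bond at C4, and the nitrogen of that bond carries a hydrogen. C4 also bears O3, whose other bond goes to a methyl group, and C9. C9 carries a hydrogen, a methyl group and the cyano carbon C7, which is triply bonded to its nitrogen. Of the three reacting carbons, C9 alone bears a hydrogen. Among the four reacting atoms, O3 and C9 are both bonded to C4, while C7 is bonded to C9 alone. At the saddle point O3, C4, C9 and C7 form a ring of four atoms. The step yields two molecules. One is methyl cyanate, in which the new O3-C7 bond joins the methoxy oxygen to the cyano carbon. The other is a ketenimine: C9-C4 rises to a double bond, and C4 now bears two double bonds, one to C9 and one to nitrogen. Gas phase, electronic energies, barriers from the minimum at the reactant end of the path; the geometries come from B3LYP-D3(BJ)/def2-SVP. The barrier of this step: 87.6 kcal/mol at M06-2X/def2-TZVP; 85.7 kcal/mol at ωB97M-V/def2-TZVP; the move, -1.9 kcal/mol. In its class, 343 steps computed alike, the same change comes to -2.2 kcal/mol in the median and to between -3.1 kcal/mol and -0.5 kcal/mol in eight of ten: this step lies inside that span. With the median of the class added, the barrier at M06-2X/def2-TZVP met the one at ωB97M-V/def2-TZVP within 1.7 kcal/mol in eight of ten or more of the counted steps; the same sum and allowance serve for a next step computed alike. Left as it stands, this step's 87.6 kcal/mol at M06-2X/def2-TZVP lies 1.9 kcal/mol from its barrier at ωB97M-V/def2-TZVP; adding the median gives 85.4 kcal/mol and leaves 0.3 kcal/mol: within the allowance. This step is itself among the 343 steps counted.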